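Look at this step with me, everyone: `O=[N+]([O-])c1ccc(cc1)-c1nc2ncnc(N3CCCC3)c2[n:3]1[CH3:8].O=C1c2ccccc2C([N:4]1[O:7])=O>>c1cc(-c2[n:3]([CH2:8])c3c(ncnc3n2)N2CCCC2)ccc1[N+](=O)[O-].O=C1c2c(cccc2)C([N:4]1[OH:7])=O`. C8-H8 has to break, and H8-O7 has to form. Read left to right, the step is a hydrogen atom transfer to the phthalimide N-oxyl radical.

Now, what sits on those atoms? C8 is a methyl carbon, bonded to the ring nitrogen N3 and carrying H8 with its other two hydrogens. That N3 belongs to a fused ring system, and the ring carbon beside it bears a nitrophenyl group. A pyrrolidine ring hangs on the same ring system through its nitrogen. On the other partner, O7 is bonded to N4, and N4 stands between the two carbonyl groups of the phthalimide oxyl. Which atom carries the unpaired electron? In the phthalimide oxyl it is O7, as drawn, and in the radical product it is C8.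

You have some questions to ask here. How long are C8-H8 and H8-O7 at the saddle? What do the neighbouring bonds C8-N3 and N4-O7 look like there, given that both are drawn single on each side? And what does the step cost?

To have a yardstick, take the reactant side. The substrate has C8-H8 at 1.09 Å in the path's first minimum and C8-N3 at 1.46 Å at the path's start. The phthalimide oxyl has N4-O7 of length 1.25 Å at the start of the path.

What about the transition state? It shows lengths of 1.21 Å for H8-O7 and 1.34 Å for C8-H8 in the transition structure. Beside them, the neighbouring bonds stand with C8-N3 at 1.39 Å at the saddle point and N4-O7 at 1.33 Å at the saddle point.

And the product side? There you find H8-O7 measuring 0.97 Å at the product end of the path, C8-N3 at 1.37 Å at the path's product end and N4-O7 at 1.37 Å at the path's end.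

Now the energies: barriers are counted from the partners' complex, in gas-phase electronic energy. The geometries and energies were obtained with the neural network potential OrbMol v2. The potential stands in for ωB97M-V/def2-TZVPD. Electronic energies were corrected by a small network trained on related steps at the potential's target DFT level. How high does the barrier lie, then? The computation gives a barrier that comes to 29.0 kcal/mol. And where does the step come out? Here you have a reaction energy of 18.0 kcal/mol between the two end minima, with the products together as one complex. The start is one located arrangement of the partners, in one conformer, which need not be the lowest. The electronic energies include no zero-point energy, and a hydrogen moves in this step.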